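`C/[N:6]=[N+:1](\C)[N-:3]C1CC1.Cl[C:8]#[CH:7]>>C[N:6]1[N:1](C)[N:3](C2CC2)[C:8](Cl)=[CH:7]1`

`C/[N:6]=[N+:1](\C)[N-:3]C(=O)C(F)(F)F.Cl[C:8]#[CH:7]>>C[N:6]1[N:1](C)[N:3](C(=O)C(F)(F)F)[C:8](Cl)=[CH:7]1`

One class holds both reactions shown: taken from left to right as drawn, either one is a 1,3-dipolar cycloaddition of an azimine to an alkyne.

Same in the cyclopropyl member and the trifluoroacetyl member: the left-hand side is an azimine plus an alkyne, and the right-hand side is one five-membered ring. The azimine is the chain N6, N1, N3, with a methyl group on N6 and another on N1, a double bond N6-N1, a single bond N1-N3, a formal plus on N1 and a formal minus on N3. The alkyne has hydrogen on C7, chlorine on C8 and a triple bond C7-C8. Two bonds form, N6-C7 and N3-C8, and they close the ring N6, N1, N3, C8, C7. No bond is gone outright in the drawing: N6-N1 drops to a single bond and C7-C8 drops to a double bond. The formal charges are gone on the right-hand side. Note for later: the one change of group is on N3, itself an atom with a new bond. The cyclopropyl member has a cyclopropyl group there, joined through a ring carbon; the trifluoroacetyl member has a trifluoroacetyl group, joined through its carbonyl carbon, with the three fluorines further off on the next carbon. On both sides of each reaction the group sits on N3.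

Right-hand side less left-hand side, taken between the separate, relaxed molecules of the two sides: that is either member's reaction energy; the same structures, optimised at B3LYP-D3(BJ)/def2-SVP, are used for both kinds of energy, and the harmonic frequencies come from that level; a difference of 1.0 kcal/mol or less is too close to call; above that, the lower reaction energy is the more negative or less positive one; what is compared throughout is the reaction energy at B3LYP-D3(BJ)/def2-SVP in the gas phase; free energy is meant at 298.15 K, with each molecule as an ideal gas at 1 atm; where two molecules become one, the free motion of two is traded for vibration in one, and the entropy so lost puts the reaction energy in free energy above the electronic one.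

The cyclopropyl member has a reaction energy of -61.2 kcal/mol in electronic energy, the trifluoroacetyl member one of -65.7 kcal/mol: the trifluoroacetyl member is lower in reaction energy by 4.5 kcal/mol.

For the reaction energy in free energy the calculation returns -45.3 kcal/mol for the cyclopropyl member and -48.6 kcal/mol for the trifluoroacetyl member, so that the trifluoroacetyl member lies 3.3 kcal/mol lower.

Run the trifluoroacetyl member's reaction forwards and the cyclopropyl member's backwards, on paper: the energy of that exchange is the trifluoroacetyl member's reaction energy less the cyclopropyl member's.

The cyclopropyl member's reaction energy shifts by +15.9 kcal/mol between electronic energy and free energy; the trifluoroacetyl member's shifts by +17.1 kcal/mol; that takes the difference from -4.5 kcal/mol to -3.3 kcal/mol: a change of 1.2 kcal/mol.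

The count for this class covers 570 pairs built from 377 reactions: one reaction energy shifts by 17.1 kcal/mol and a pair's difference by 0.7 kcal/mol (median sizes); in eight pairs out of ten the difference changes by 1.3 kcal/mol at most; 447 pairs can be ranked in electronic energy, and in free energy the ranking is unchanged in 418, reversed in 1 and lost, as too close, in 28; that count includes this pair.

On a further pair from this class, carry the difference in electronic energy over unchanged; eight times out of ten the difference in free energy lies within 1.3 kcal/mol of that; of the 447 ranked pairs the ranking survives in 418; one reaction energy alone shifts by 17.1 kcal/mol in the median, at least double the 0.7 kcal/mol of a difference; the counts compare one setting with the other and give no verdict on the harmonic treatment.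

This pair's own difference changes by 1.2 kcal/mol between the two settings, within the rule's 1.3 kcal/mol; the ranking is the same both times: the trifluoroacetyl member lies lower in electronic energy and in free energy.

How often such an estimate holds was counted on some computed cases of the class; for further cases it may hold less often.

With the geometries unchanged, a better level, ωB97M-V/def2-TZVP, gives electronic reaction energies of -61.5 kcal/mol for the cyclopropyl member and -63.2 kcal/mol for the trifluoroacetyl member. In free energy, by the same corrections as above, they become -45.6 kcal/mol for the cyclopropyl member and -46.1 kcal/mol for the trifluoroacetyl member, so there the two reaction energies are too close to rank.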